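`C=[C:8](N)[C:2]([OH:4])=[C:9](C)C`

Notes to self, reacting atoms first. C2 carries the hydroxyl group through O4 and sits between C8 and C9. C8 carries an amino group and is double-bonded to a methylene end. C9 carries two methyl groups and is double-bonded to C2. The reactant is an open-chain conjugated diene, with C8 and C2 as its two inner carbons and C9 at one end. The step as drawn: `C=[C:8](N)[C:2]([OH:4])=[C:9](C)C>>[H]/[O+:4]=[C-:2]\[C:9](C)(C)[C:8](=C)N`. In this step, as in every member of its class, a carbon-carbon bond forms, a carbon-carbon bond breaks, a carbon-oxygen single bond becomes a double bond and a carbon-carbon double bond becomes a single bond; the members are steps that start from one molecule, all from a public data set and recomputed here. For the class it counts which bonds change and which of them share an atom, nothing else in the molecule; no member has more than 10 non-hydrogen atoms. Here C8-C9 is the new bond, and C2-C8 breaks in the same step. Read as a shift, C8 crosses from C2 to its neighbour C9, taking the amino group and the methylene end along. C2-O4 rises to a double bond and C2-C9 drops to a single bond. At the saddle point C2, C8 and C9 form a three-membered ring, and O4 lies outside it. New in the product: C9 is a quaternary carbon bearing C2, C8 and the two methyl groups; C2 has two neighbours, O4 and C9, and a formal negative charge; O4, bearing its hydrogen, has a formal positive charge. On geometries from B3LYP-D3(BJ)/def2-SVP throughout: electronic energies in the gas phase, with barriers from the minimum at the reactant end of the path. 71.6 kcal/mol at M06-2X/def2-TZVP, 71.5 kcal/mol at ωB97M-V/def2-TZVP: this step's barrier moves by -0.1 kcal/mol between the two. Of its class 73 steps are computed alike: for them that move has a median of -1.0 kcal/mol, and eight of ten lie between -1.7 kcal/mol and 0.0 kcal/mol: this step lies inside that span. What carries over to a next step computed alike is the barrier at M06-2X/def2-TZVP plus the class's median, with an allowance of 1.0 kcal/mol, as an estimate of the barrier at ωB97M-V/def2-TZVP: the sum lay that near in eight of ten or more of the steps counted. This step's own barriers, 71.6 kcal/mol at M06-2X/def2-TZVP and 71.5 kcal/mol at ωB97M-V/def2-TZVP, differ by 0.1 kcal/mol; once the median is added the distance is 0.9 kcal/mol (the sum: 70.6 kcal/mol): within the allowance; here the barrier at M06-2X/def2-TZVP taken as it is lies nearer than the sum. This step is itself among the 73 steps counted.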